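Notes to self: the bonds to make and break, by label, come straight off `C[C:5](Cl)=[C:1]=O.O=[C:9]=[CH:6]Br>>C[C@:5]1(Cl)[C:1](=O)[C@H:6](Br)[C:9]1=O`.

As drawn, from left to right, this step is a [2+2] cycloaddition of two ketenes to a cyclobutane-1,3-dione.

Two bonds form, C5-C9 and C1-C6, and none breaks outright. C5-C1 drops to a single bond, and C6-C9 drops to a single bond too. One ketene, `C[C:5](Cl)=[C:1]=O`, is chloro(methyl)ketene: C1 is its central carbon, carrying the oxygen, and C5 its terminal carbon, carrying chlorine and a methyl group. The other ketene, `O=[C:9]=[CH:6]Br`, is bromoketene: C9 is its central carbon, also carrying an oxygen, and C6 its terminal carbon, with bromine and one hydrogen. Each new bond joins the terminal carbon of one ketene to the central carbon of the other. The product `C[C@:5]1(Cl)[C:1](=O)[C@H:6](Br)[C:9]1=O` has a four-membered carbon ring, with the ketone carbons C1 and C9 opposite each other. C5 and C6, the remaining corners, are both drawn with a defined configuration.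

A solvent model enters by single points alone, on the geometries optimised in the gas phase; all barriers rest on electronic energies from B3LYP-D3(BJ)/def2-SVP; barriers are heights above the separated molecules. From the gas phase to a conductor-like polarizable continuum model of acetonitrile this step's barrier goes from 8.9 kcal/mol to 3.8 kcal/mol, and the shift is -5.1 kcal/mol. Across the 45 steps counted in this class, the median of the shifts is -4.7 kcal/mol, and -6.5 kcal/mol to -3.3 kcal/mol is the span of eight in ten; this step belongs to those counted and lies within that span. Should a further step of the class come up, the estimate of the barrier in the conductor-like model of acetonitrile is the value in the gas phase less 4.7 kcal/mol, in most cases within 1.8 kcal/mol (so far does the span reach from its median); the margin speaks of the shift alone and leaves open whether the continuum model is right. Carried out on this step, the rule gives 8.9 kcal/mol less 4.7 kcal/mol, that is 4.2 kcal/mol; the barrier computed in the conductor-like model of acetonitrile is 3.8 kcal/mol; the two lie 0.4 kcal/mol apart, inside the margin; had nothing been taken off, 5.1 kcal/mol would lie between the two.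

How often such an estimate holds was counted on some computed cases of the class; for further cases it may hold less often.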